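`[CH2:5]1[O:3][C@H:6]([CH2:2][CH2:1][CH2:4]1)[c:7]1nc(c([nH]1)-c1ccccc1)-c1ccccc1`

Start with the rings you can see: a tetrahydropyran ring, an imidazole ring and a pair of phenyl rings. C6 of the saturated ring is bonded directly to C7 of the imidazole, and the phenyl rings sit on the two neighbouring imidazole carbons at the far side. Here is the drawing: `[CH2:5]1[O:3][C@H:6]([CH2:2][CH2:1][CH2:4]1)[c:7]1nc(c([nH]1)-c1ccccc1)-c1ccccc1`. What happens to it? No bond forms or breaks: this is a tetrahydropyran ring passing out of its chair. Follow the atoms and you read the moving part: C6-C2-C1-C4-C5-O3, the whole saturated ring, with O3 bonded back to C6. Where does the imidazole stand at the start? In the chair, C7 on C6 is axial. The path starts from this chair, which need not be the lower one. A chair lies at the start and a twist-boat at the end. The neural network potential OrbMol v2 produced both geometries and energies.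

The forecaster took the unsubstituted saturated ring with one oxygen as its baseline, and judged that the shorter carbon-oxygen bonds and the missing hydrogen on O3 eased torsion on that side only a little. It then turned to the start, where the imidazole on C6 pressed against axial hydrogens on the C1 and C5 side of a ring pulled tight by those bonds, and it placed this form above the equatorial chair. Leaving the chair, it reasoned, relieved that crowding, as the twist-boat could carry C7 in a pseudo-equatorial position free of bowsprit contact, and it let both the barrier and the end point fall against the parent, the end point further. Against this it set a weak electrostatic contact between the imidazole's nitrogen-bound hydrogen and O3, which steadied the start and largely survived through rotation about the C6-C7 bond. It gave the distant phenyl groups almost no role. It committed to a barrier a little under the parent's and an end point well above the start.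

The zero is the starting form, in gas-phase electronic energy, unless said otherwise. What does the ring pay to leave? The path takes a climb of 9.0 kcal/mol in electronic energy to the saddle point. The path was traced from one starting conformer. The same saddle carries a free energy barrier of 8.7 kcal/mol at 298 K (low modes after Grimme). The forecast of 9.5 kcal/mol for the barrier in electronic energy lay 0.5 kcal/mol too high. The potential stands in for ωB97M-V/def2-TZVPD. How far does the ring pucker along the way? The total pucker of the ring reads 0.59 Å at the top of the barrier, against 0.55 Å in the chair and 0.77 Å in the twist-boat. Where does the step end? The second minimum sits 4.3 kcal/mol above the first in electronic energy. In free energy at 298 K, the end minus the start is 3.9 kcal/mol. On the end minus the start in electronic energy the forecaster gave 4.0 kcal/mol, which is 0.3 kcal/mol too low. From there the ring faces a return barrier of 4.7 kcal/mol in electronic energy. The other chair lies beyond this step and was left out.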